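On seeing `C[C@:4]1(C2OCCO2)[CH2:7][O:1][C:9]1=O>>C[C:4](C1OCCO1)=[C:9]=O.[CH2:7]=[O:1]`, the forecaster thought of a four-membered lactone ring that would open by cleaving two bonds across from each other. The step drawn here, read from left to right, is a [2+2] cycloreversion of a beta-lactone to a ketene and a carbonyl compound.

Read the drawing with me. C4 carries a methyl group and a dioxolane ring, and it is bonded to C7 and C9 in the lactone ring. O1 links C7 to C9, and C9 carries the carbonyl oxygen. Two bonds break, C4-C7 and O1-C9, while C4-C9 rises to a double bond and C7-O1 rises to a double bond. You want three things from this picture: how far each breaking bond stretches, how high the barrier stands and how the transition state looks.

Take the lengths. The forecaster pictured the ketene adding to the carbonyl compound with the oxygen reaching for the central ketene carbon. It reasoned that the reverse direction would leave C4-C7 already long at the transition state and O1-C9 only moderately stretched. The forecaster argued that the methyl group and the dioxolane ring should stabilise a developing trigonal centre at C4, which would favour stretching of C4-C7. It expected the carbonyl on C9 to keep O1-C9 tighter, since that oxygen would stay conjugated into the carbonyl.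

And the energy? The forecaster reasoned that the step would be uphill in enthalpy, since two strong sigma bonds would be traded for weaker pi bonds in two small molecules. It expected the entropy gained from two fragments to offset part of that in free energy. The forecaster inferred its barrier from that balance.

What should the transition state look like, then? The forecaster concluded that an uphill step of this kind should resemble its products, with the ring largely torn open and the saddle point lying late.

Now to the calculation, one item at a time, and you can keep score as we go. Begin with C4-C7. The optimised structure has C4-C7 at 1.54 Å at the reactant end of the path and C4-C7 at 2.19 Å at the transition state. The forecast of 2.20 Å for C4-C7 is 0.01 Å longer than the calculated value and counts as a hit.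

Next comes O1-C9, where the calculated path runs from O1-C9 at 1.37 Å at the reactant end of the path to O1-C9 at 1.96 Å at the transition state. For this carbon-oxygen distance, the forecast of 1.80 Å for O1-C9 is 0.16 Å shorter than the calculated value.

What does all of this cost? Barriers are counted from the minimum at the reactant end of the path; unless something else is named they are given in free energy (harmonic, 1 M), in the gas phase, at ωB97M-V/def2-TZVP//B3LYP-D3(BJ)/def2-SVP. The two ends of the path stand apart by a reaction energy of 26.8 kcal/mol in free energy (harmonic, 1 M) between the minima at the two ends of the path at ωB97M-V/def2-TZVP//B3LYP-D3(BJ)/def2-SVP in the gas phase. For the climb, the calculation gives a barrier of 57.9 kcal/mol in free energy (harmonic, 1 M) above the minimum at the reactant end of the path at ωB97M-V/def2-TZVP//B3LYP-D3(BJ)/def2-SVP in the gas phase. The blind forecast of 49.0 kcal/mol for the barrier in free energy (harmonic, 1 M) above the minimum at the reactant end of the path at ωB97M-V/def2-TZVP//B3LYP-D3(BJ)/def2-SVP in the gas phase lies 8.9 kcal/mol under the calculated value.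

That leaves the look of the transition state. The bond orders are of Wiberg's kind, in the IAO basis and the charges are IAO charges, at B3LYP-D3(BJ)/def2-SVP. C7 and O1 end up in one product, so look at that pair of atoms. The computed structures have C7 with a charge of -0.04 e at the reactant end of the path and C7 with a charge of 0.10 e at the transition state. For its partner the values are O1 with a charge of -0.36 e at the reactant end of the path and O1 with a charge of -0.46 e at the transition state.

How far have the bonds of the ring come? The bond order of C4-C7 at the transition state, 0.34, and that of O1-C9, 0.31, are about the same. The two other ring bonds show a bond order of 1.32 for C4-C9 at the transition state and a bond order of 1.45 for C7-O1. C4-C7 has covered 65% of the way to its product bond order, and O1-C9 has covered 71% of the way to its product bond order. Along the path the bonds change in one stage, with a synchronicity of 0.96 at the transition state. On average the two breaking bonds stand at 68% of their change in bond order at the transition state. The blind forecast that the transition state would be late holds: the saddle point is late.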